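`O=[C:8]=[CH:3]Br.CCC[CH:2]=[O:1]>>CCC[C@@H:2]1[C@@H:3](Br)[C:8](=O)[O:1]1`

`O=[C:8]=[CH:3]Br.COC(OC)[CH:2]=[O:1]>>COC(OC)[C@H:2]1[C@H:3](Br)[C:8](=O)[O:1]1`

The pair shown is made of two reactions of a single class: from left to right as drawn, a [2+2] cycloaddition of a ketene with a carbonyl compound to a beta-lactone each time.

The single change between the two structures is the group on C2: a propyl group in the propyl member, a dimethoxymethyl group in the dimethoxymethyl member. On the left-hand side of each reaction stand two molecules: a ketene with C3 doubly bonded to C8, and an aldehyde with C2 doubly bonded to O1. C3 of the ketene bears a bromine atom and a hydrogen atom. On the right-hand side stands one molecule, a beta-lactone whose four-membered ring runs through C2, C3, C8 and O1. In both reactions two bonds form, C3-C2 and C8-O1, while C3-C8 drops to a single bond and C2-O1 drops to a single bond. The propyl group is a chain of three carbons attached to C2 through its methylene end. The dimethoxymethyl group is attached to C2 through one carbon, which bears two methoxy groups and a hydrogen atom. On both sides the varied group sits directly on C2, an atom whose bonds change: on the left-hand side C2 is the aldehyde carbon, on the right-hand side a ring carbon. The methoxy oxygens stand two bonds from C2.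

The four numbers rest on the structures optimised in the gas phase; both reaction energies are defined alike: the difference between the separate, relaxed molecules of the two sides, with the left-hand side subtracted; reaction energies are ranked with their signs, the more negative being the lower, and not ranked at 1.0 kcal/mol or less apart; the four reaction energies are electronic energies, computed at B3LYP-D3(BJ)/def2-SVP.

The reaction energies in the gas phase are -35.8 kcal/mol (the propyl member) and -41.2 kcal/mol (the dimethoxymethyl member); the difference comes to 5.4 kcal/mol, and the lower value belongs to the dimethoxymethyl member.

In a conductor-like polarizable continuum model of toluene the propyl member shows a reaction energy of -36.0 kcal/mol, the dimethoxymethyl member one of -41.2 kcal/mol: the dimethoxymethyl member is lower in reaction energy by 5.2 kcal/mol.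

Subtracting the propyl member's reaction energy from the dimethoxymethyl member's gives the energy of a formal exchange: the dimethoxymethyl member's reaction forwards, the propyl member's backwards.

Putting the conductor-like model of toluene in place of the gas phase shifts the propyl member's reaction energy by -0.2 kcal/mol and the dimethoxymethyl member's by 0.0 kcal/mol; the difference was -5.4 kcal/mol and becomes -5.2 kcal/mol: a change of 0.2 kcal/mol.

The count for this class covers 461 pairs built from 357 reactions: by size, reaction energies shift by 0.2 kcal/mol in the median and differences change by 0.2 kcal/mol; eight in ten differences change by no more than 0.4 kcal/mol; 393 pairs can be ranked in the gas phase, and in the conductor-like model of toluene the ranking is unchanged in 387, reversed in none and lost, as too close, in 6; this pair was itself counted.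

For a pair of the class that was not counted, the difference in the conductor-like model of toluene can be put equal to the one in the gas phase, a rule that is off by 0.4 kcal/mol or less eight times out of ten; in 387 of the 393 ranked pairs the lower member stays the same; for a single reaction energy the median shift, 0.2 kcal/mol, is not above the 0.2 kcal/mol by which a difference changes; the 0.4 kcal/mol reflects how the differences scatter, not how accurate the continuum model is.

For this pair the rule is off by 0.2 kcal/mol, a miss within the 0.4 kcal/mol that covers eight pairs in ten; the ranking is the same both times: the dimethoxymethyl member lies lower in the gas phase and in the conductor-like model of toluene.

How often such an estimate holds was counted on some computed cases of the class; for further cases it may hold less often.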